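The reaction `O=S(=O)(c1ccccc1)[CH:3]=[N+:1]=[N-:8].c1coc([C:7]#[CH:2])n1>>O=S(=O)(c1ccccc1)[C@@H:3]1[N:1]=[N:8][C:7](c2ncco2)=[CH:2]1` starts from two reacting units, each with a group on one of its reacting atoms. In `[N-:8]=[N+:1]=[CH:3]S(=O)(=O)c1ccccc1`, C3 carries one hydrogen and the sulfur of a phenylsulfonyl group, and it is bonded to N1, the central nitrogen of the diazo unit, which has the formal plus charge. The terminal nitrogen, N8, has the formal minus charge and bears no substituent. In `[CH:2]#[C:7]c1ncco1`, the alkyne has two carbons: C2 is the terminal one and bears a hydrogen, while C7 is attached to the oxazole ring at the carbon between the ring oxygen and the ring nitrogen. The diazo unit thus has C3 and N8 as its two ends, and the alkyne has C2 and C7 as its two ends. The product `O=S(=O)(c1ccccc1)[C@H:3]1[CH:2]=[C:7](c2ncco2)[N:8]=[N:1]1` shows how they pair: C3, with the sulfonyl group, is joined to the terminal carbon C2, and N8 is joined to C7, with the oxazole ring. Two bonds form in this step, C3-C2 and N8-C7, and no bond breaks. In the same step, C3-N1 drops to a single bond, and C2-C7 drops from a triple to a double bond. N8-N1 is drawn as a double bond on both sides of the arrow. The new ring runs from C3 through N1, N8, C7 and C2 back to C3. C3 now has four different neighbours, namely hydrogen, sulfur, N1 and C2, so it is a stereocentre, and the product is drawn as one configuration. At the saddle point the reacting atoms form a ring of five atoms. How high does this saddle point lie? Energies are electronic, at B3LYP-D3(BJ)/def2-SVP; the barrier is counted from the complex of the two partners; each number in a solvent rests on single points at the gas-phase geometries and is set against the gas phase; 0.5 kcal/mol or less counts as about the same. The calculation gives this step a barrier of 17.9 kcal/mol in the gas phase. For acetonitrile, the conductor-like model lowers the barrier by 0.8 kcal/mol; SMD lowers it by 2.0 kcal/mol. For toluene, the conductor-like model lowers the barrier by 0.5 kcal/mol; SMD lowers it by 1.2 kcal/mol: the first counts as about the same as in the gas phase. Between the two solvents in the conductor-like model the barrier differs by 0.3 kcal/mol, which counts as about the same. By charge is meant the IAO charge. The labelled atoms are C3 with its sulfonyl group, the diazo nitrogens N1 and N8, and the alkyne carbons C7 and C2; at them C3-C2 and N8-C7 form, C3-N1 drops to a single bond and C2-C7 drops to a double bond. The labelled atoms bear 0.22 e less charge, whatever its sign, at the transition state than at the reactant end of the path. Of every 100 steps computed alike whose labelled atoms bear over 0.10 e less charge, signs aside, at the transition state, acetonitrile in the conductor-like model lowers the barrier in 30, leaves it about the same in 35 and raises it in 35: this step is one of the 30 with the lower barrier; in SMD acetonitrile lowers this step's barrier.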